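Look at the ring of atoms in which the bonds change, and read it off the reaction as drawn: `[CH2:3]=[S+:7][O-:5].C[C:8](C)=[CH:9]c1cccnc1>>C[C:8]1(C)[O:5][S:7][CH2:3][C@@H:9]1c1cccnc1`. At the transition state the reacting atoms form a ring of five atoms, C3, S7, O5, C8 and C9, and the shape of that transition state is exo. Which molecules bring those atoms? On the left you have `C=[S+][O-]` and `CC(C)=Cc1cccnc1`, and on the right you have `CC1(C)OSC[C@@H]1c1cccnc1`. As drawn, from left to right, this step is a 1,3-dipolar cycloaddition of a sulfine (a thiocarbonyl oxide) to an alkene.

Take the sulfine, `[CH2:3]=[S+:7][O-:5]`, to begin with. You can read three heavy atoms in a row: C3, S7 and O5. C3 is a methylene end, with two hydrogens and a double bond to S7. S7 carries the positive formal charge, and O5 carries the negative one.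

Now the alkene, `C[C:8](C)=[CH:9]c1cccnc1`. What sits on its double bond? C8 bears two methyl groups and no hydrogen. C9 bears one hydrogen and a pyridine ring. Count round that ring and you find that the ring carbon bonded to C9 is separated from the ring nitrogen by one further ring carbon.

Which bonds form? There are two. C3-C9 forms, joining the methylene end of the sulfine to the alkene carbon that bears the pyridine ring. O5-C8 forms, joining the oxygen of the sulfine to the alkene carbon that bears the two methyl groups.

And what happens to the double bonds you started with? C3-S7 drops to a single bond, and C9-C8 drops to a single bond. S7-O5 is drawn single on both sides. No bond breaks as drawn.

Now walk round the product. O5 is bonded to S7, S7 to C3, C3 to C9, C9 to C8, and C8 to O5, a closed ring. S7 and O5 are drawn neutral there. C8 still bears its two methyl groups, and C9 still bears its hydrogen and its pyridine ring. You will also see that C9 is drawn as a stereocentre. C3 is a methylene carbon between S7 and C9.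

At B3LYP-D3(BJ)/def2-SVP in the gas phase: electronic energies, counted from the complex of the two partners; a bond's progress is the share made of its change in Wiberg bond order between the path's two ends. 18.1 kcal/mol is the barrier, -35.6 kcal/mol the reaction energy. The saddle point has C3-C9 at 2.21 Å (bond order 0.39) and O5-C8 at 2.26 Å (bond order 0.26). The 299 steps of its class, computed alike, have a median of 37% for how far the two forming bonds have come at the saddle point, and eight of ten lie between 33% and 39%; here it is 34% on the mean: this step lies at the lower edge of that span, within a point of its end. Halved at the median of their reaction energies, -30.6 kcal/mol, these steps show a median of 36% at the saddle points of the more downhill half and of 38% in the other half: in this class the bonds have come less far at the saddle points of the more downhill steps; this step is of the more downhill half. Beside two other classes computed alike, from the most downhill on, each with its median reaction energy and the median of how far the bonds have come at its saddle points: a 1,3-dipolar cycloaddition of a nitrile ylide to an alkyne, 46 steps: -91.5 kcal/mol, 16%; this step's class, 299 steps: -30.6 kcal/mol, 37%; an ester pyrolysis (syn elimination of an acid from a carboxylic or carbonic ester), 54 steps: +9.6 kcal/mol, 53%. A next step of this step's class has 4 points to allow for around the class's median: eight of ten or more of its steps keep within that; less far the more downhill that next step is. The def2-SVP basis is too small for the bonds of oxidised sulfur. With the geometries unchanged, a better level, ωB97M-V/def2-TZVP, gives this step a barrier of 24.8 kcal/mol and a reaction energy of -31.8 kcal/mol. At ωB97M-V/def2-TZVP the median reaction energy for this step's class would be about -27 kcal/mol in place of -30.6 kcal/mol.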